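Which bonds change in the reaction `N#C[C:8]#[N+:3][O-:1].O=[N+]([O-])/[CH:6]=[CH:4]/C1CC1>>N#C[C:8]1=[N:3][O:1][C@H:4](C2CC2)[C@H:6]1[N+](=O)[O-]`, and what margin belongs on the barrier of a further reaction of its class?

The bonds change in a ring of five reacting atoms at the saddle point: C8, N3, O1, C4 and C6, in that sequence round the ring. As drawn, from left to right, this step is a 1,3-dipolar cycloaddition of a nitrile oxide to an alkene.

The nitrile oxide is `N#C[C:8]#[N+:3][O-:1]`. C8 bears a cyano group and a triple bond to N3, N3 carries a formal positive charge, and O1, singly bonded to N3, carries a formal negative charge. The alkene is `O=[N+]([O-])/[CH:6]=[CH:4]/C1CC1`. C6 bears a nitro group and one hydrogen, C4 bears a cyclopropyl ring and one hydrogen, and the nitro group and the cyclopropyl ring stand trans across the double bond C6-C4.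

Two bonds form, both between the two molecules. C8-C6 joins the nitrile oxide's carbon to the alkene carbon that bears the nitro group, and O1-C4 joins the oxygen to the alkene carbon that bears the cyclopropyl ring. Within the nitrile oxide, C8-N3 drops from a triple to a double bond. Within the alkene, C6-C4 drops to a single bond. N3-O1 is drawn as a single bond on both sides of the arrow.

The product is `N#C[C:8]1=[N:3][O:1][C@H:4](C2CC2)[C@H:6]1[N+](=O)[O-]`. New in it is a five-membered ring closed by C8-C6 and O1-C4, in which C8 bears the cyano group and a double bond to N3, C6 bears the nitro group and one hydrogen, and C4 bears the cyclopropyl ring and one hydrogen. N3 and O1 carry no formal charge, and C4 and C6 are drawn as stereocentres.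

Counted from the separated molecules; in this class two molecules meet at the saddle point; all at B3LYP-D3(BJ)/def2-SVP in the gas phase, the geometries and harmonic frequencies too. Zero-point energy is what a molecule's vibrations keep at absolute zero; a barrier takes in its change from starting point to saddle point. 10.6 kcal/mol in electronic energy, 10.5 kcal/mol with zero-point energy: a correction of -0.1 kcal/mol. In the 1,460 reactions counted for this class the median correction is +0.8 kcal/mol, four in five from +0.2 kcal/mol to +1.2 kcal/mol. For a further reaction of the class: its electronic barrier plus 0.8 kcal/mol, margin 0.6 kcal/mol: enough in at least four of five counted reactions. Here: 10.6 kcal/mol plus 0.8 kcal/mol makes 11.4 kcal/mol, against 10.5 kcal/mol computed: 0.9 kcal/mol apart, outside the margin.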